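On the alkene side of `[CH:3]#[N+:6][S-:4].CC(C)O[CH:5]=[C:7](C)C>>CC(C)O[C@H:5]1[CH:3]=[N:6][S:4][C:7]1(C)C`, C5 carries an isopropoxy group and one hydrogen, and C7 carries two methyl groups. On the other partner, C3 carries one hydrogen, N6 stands in the middle with the formal positive charge, and S4 stands at the end with the formal negative charge. Two bonds form, C3-C5 and S4-C7, and C5-C7 drops to a single bond. C3-N6 is drawn triple on the left and double on the right. The product ring has five atoms. The step drawn here, read from left to right, is a 1,3-dipolar cycloaddition of a nitrile sulfide to an alkene.

Open for me: how high is the barrier of this one saddle point, from which starting point is it counted, and how far does the number move with that starting point, with the level of theory and with a solvent around the molecules?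

Energies are given in electronic energy at ωB97M-V/def2-TZVP//B3LYP-D3(BJ)/def2-SVP in the gas phase, unless something else is named, and a barrier is counted from the separated molecules. The calculation finds a barrier in electronic energy above the separated molecules at ωB97M-V/def2-TZVP//B3LYP-D3(BJ)/def2-SVP in the gas phase that comes to 15.2 kcal/mol.

Now the starting point. The two partners also form a complex, a minimum at the reactant end of the path, and that minimum is a zero of its own. The same saddle point has a barrier in electronic energy above the complex of the two partners at ωB97M-V/def2-TZVP//B3LYP-D3(BJ)/def2-SVP in the gas phase that comes to 22.6 kcal/mol. How far apart do the two zeros lie at the level of the geometries? Counted from the complex of the two partners the barrier in electronic energy at B3LYP-D3(BJ)/def2-SVP in the gas phase is 9.6 kcal/mol higher than counted from the separated molecules. Keep basis-set superposition in mind: with a double-zeta basis, partners that sit close use each other's basis functions, so the complex and the saddle point both come out a few kcal/mol too low relative to the separated molecules.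

Next question: what happens when the geometries stay put and the energy is evaluated in other ways? With the saddle point and the minima on both sides kept as optimised at B3LYP-D3(BJ)/def2-SVP, the barrier in electronic energy above the separated molecules in the gas phase comes to 9.7 kcal/mol at B3LYP-D3(BJ)/def2-SVP, 9.4 kcal/mol at B3LYP-D3(BJ)/6-31G(d), 14.6 kcal/mol at M06-2X/6-311+G(d,p), 14.3 kcal/mol at M06-2X/6-31G(d) and 15.2 kcal/mol at ωB97M-V/def2-TZVP. Each shift below is taken against the level of the geometries. With the functional kept, going from B3LYP-D3(BJ)/def2-SVP to B3LYP-D3(BJ)/6-31G(d)//B3LYP-D3(BJ)/def2-SVP, in electronic energy in the gas phase, moves the barrier, counted from the separated molecules, by 0.3 kcal/mol, which counts as about the same. Switching functional and basis, going from B3LYP-D3(BJ)/def2-SVP to M06-2X/6-31G(d)//B3LYP-D3(BJ)/def2-SVP, in electronic energy in the gas phase, raises the barrier, counted from the separated molecules, by 4.6 kcal/mol. With the other basis, going from B3LYP-D3(BJ)/def2-SVP to M06-2X/6-311+G(d,p)//B3LYP-D3(BJ)/def2-SVP, in electronic energy in the gas phase, raises the barrier, counted from the separated molecules, by 4.9 kcal/mol.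

Last, a continuum around the molecules: two models for each of two solvents. Going from the gas phase to a conductor-like polarizable continuum model of acetonitrile at B3LYP-D3(BJ)/def2-SVP, in electronic energy, raises the barrier, counted from the separated molecules, by 1.6 kcal/mol, and going from the gas phase to the SMD (solvation model based on density) continuum model of acetonitrile at B3LYP-D3(BJ)/def2-SVP, in electronic energy, raises the barrier, counted from the separated molecules, by 1.6 kcal/mol. Going from the gas phase to a conductor-like polarizable continuum model of toluene at B3LYP-D3(BJ)/def2-SVP, in electronic energy, moves the barrier, counted from the separated molecules, by 0.9 kcal/mol, which counts as about the same, and going from the gas phase to the SMD (solvation model based on density) continuum model of toluene at B3LYP-D3(BJ)/def2-SVP, in electronic energy, raises the barrier, counted from the separated molecules, by 1.4 kcal/mol.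

Where does the step lead, once the ring has closed? The path ends with a reaction energy in electronic energy between the minima at the two ends of the path at ωB97M-V/def2-TZVP//B3LYP-D3(BJ)/def2-SVP in the gas phase that comes to -40.4 kcal/mol. The calculation gives a reaction energy in electronic energy between the minima at the two ends of the path at B3LYP-D3(BJ)/def2-SVP in the gas phase that comes to -30.8 kcal/mol.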